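The bonds to make: in the pair `CS(=O)(=O)[N:3]=[N+:6]=[N-:4]` and `CO[C:1]#[CH:7]`, N3 and N4 each take a new bond to carbon. No bond breaks as drawn. I read the labels with care. N3 carries the sulfonyl group, N6 stands in the middle of the nitrogen chain, and N4 is the terminal nitrogen. C1 carries the methoxy group and C7 carries the hydrogen. I see two ways to pair these atoms.

One way joins N3 to C7 and N4 to C1: `CS(=O)(=O)[N:3]=[N+:6]=[N-:4].CO[C:1]#[CH:7]>>CO[c:1]1[n:4][n:6][n:3](S(C)(=O)=O)[cH:7]1`. This is the substituted carbon at terminal nitrogen path, and it gives `CO[c:1]1[cH:7][n:3](S(C)(=O)=O)[n:6][n:4]1`. The other way joins N3 to C1 and N4 to C7: `CS(=O)(=O)[N:3]=[N+:6]=[N-:4].CO[C:1]#[CH:7]>>CO[c:1]1[n:3](S(C)(=O)=O)[n:6][n:4][cH:7]1`. This is the substituted carbon at substituted nitrogen path, and it gives `CO[c:1]1[cH:7][n:4][n:6][n:3]1S(C)(=O)=O`. Both products have a ring of five atoms, made of N3, N6, N4, C1 and C7. In the second product the sulfonyl group and the methoxy group stand on neighbouring ring atoms, N3 and C1. In the other product C7 lies between those two atoms. That is the whole fork, and I commit to it.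

Three things are open. How high is each barrier? How far have the new bonds come at each transition state, and do they keep pace? What do the charges on the reacting atoms look like?

I need my terms for the second question. By bond order is meant the Wiberg bond order in the IAO basis, by charge the IAO charge, at B3LYP-D3(BJ)/def2-SVP.

I take the substituted carbon at terminal nitrogen path now. The calculation finds that on average the two forming bonds stand at 21% of their change in bond order at the transition state of the substituted carbon at terminal nitrogen path. Do N3-C7 and N4-C1 move as a pair? N3-C7 and N4-C1 are about equally far along at the transition state of the substituted carbon at terminal nitrogen path. I note that and go on.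

Now the substituted carbon at substituted nitrogen path. In its optimised transition state the reacting atoms form a ring of five atoms. In this structure, on average the two forming bonds stand at 20% of their change in bond order at the transition state of the substituted carbon at substituted nitrogen path. Which of N3-C1 and N4-C7 has come further? At the transition state of the substituted carbon at substituted nitrogen path, N3-C1 is less advanced than N4-C7.

Now I go to the energies, and I fix the ground for them. The setting, unless another is named: electronic energy, ωB97M-V/def2-TZVP//B3LYP-D3(BJ)/def2-SVP, the gas phase, with a barrier measured from the separated molecules. Both paths start from the same two molecules, and I can set them side by side. Going from the substituted carbon at terminal nitrogen path to the substituted carbon at substituted nitrogen path lowers the barrier in electronic energy above the separated molecules at ωB97M-V/def2-TZVP//B3LYP-D3(BJ)/def2-SVP in the gas phase by 7.7 kcal/mol, from 22.6 kcal/mol to 14.9 kcal/mol. For the verdict I write down one line: the substituted carbon at substituted nitrogen path is favoured over the substituted carbon at terminal nitrogen path, of the paths computed. A second pair of barriers comes from the method used for the geometries. The barrier in electronic energy above the separated molecules at B3LYP-D3(BJ)/def2-SVP in the gas phase on the substituted carbon at terminal nitrogen path, 15.4 kcal/mol, is higher than that on the substituted carbon at substituted nitrogen path, 6.9 kcal/mol. What about the two products? The reaction energy in electronic energy between the separate, relaxed molecules of the two sides at ωB97M-V/def2-TZVP//B3LYP-D3(BJ)/def2-SVP in the gas phase on the substituted carbon at substituted nitrogen path, -70.0 kcal/mol, is higher than that on the substituted carbon at terminal nitrogen path, -73.9 kcal/mol.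

Next I go through the two transition states one question at a time. How far along are they? The transition state is early in both paths. How do the forming bonds compare on average? The mean share of their change in bond order that the two forming bonds have made at the transition state of the substituted carbon at terminal nitrogen path, 21%, and that at the transition state of the substituted carbon at substituted nitrogen path, 20%, are about the same. Do the two new bonds keep pace equally on both paths? The synchronicity at the transition state of the substituted carbon at terminal nitrogen path, 0.95, is larger than that at the transition state of the substituted carbon at substituted nitrogen path, 0.55.

Then the charges, atom by atom. I begin with the two alkyne carbons. The calculation shows C1 with a charge of 0.13 e at the transition state of the substituted carbon at terminal nitrogen path and C7 with a charge of -0.26 e. The other transition state shows C1 with a charge of 0.23 e at the transition state of the substituted carbon at substituted nitrogen path and C7 with a charge of -0.28 e. I turn to N4, the terminal nitrogen. The charge on N4 at the transition state of the substituted carbon at substituted nitrogen path, -0.10 e, is more positive than that at the transition state of the substituted carbon at terminal nitrogen path, -0.14 e. Now N3, the nitrogen with the sulfonyl group. The charge on N3 at the transition state of the substituted carbon at terminal nitrogen path, -0.45 e, is more positive than that at the transition state of the substituted carbon at substituted nitrogen path, -0.54 e. Does the charge on N3 at the transition state go along with the barrier here?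

In this pair the lower barrier in electronic energy above the separated molecules at ωB97M-V/def2-TZVP//B3LYP-D3(BJ)/def2-SVP in the gas phase goes with the more negative charge on N3 at the transition state.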